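`CS[C:2](=[S:7])[O:4][CH2:1][CH:6](C)C`

Which bonds change in this step, and at which atoms do the changes sit?

The ring in which the bonds change is the ring of six reacting atoms at the saddle point, H6, S7, C2, O4, C1 and C6, in the reaction `CS[C:2](=[S:7])[O:4][CH2:1][CH:6](C)C>>CS[C:2]([SH:7])=[O:4].C[C:6](C)=[CH2:1]`. As drawn, from left to right, this step is a Chugaev elimination.

Take the reactant `CS[C:2](=[S:7])[O:4][CH2:1][CH:6](C)C` from one end to the other. It is a dithiocarbonate ester, and its central carbon is C2. Three groups stand on C2: the terminal sulfur S7, joined by a double bond; a methylthio group, joined through its own sulfur; and the oxygen O4, joined by a single bond. O4 carries the isobutyl group. In that group C1 is a methylene carbon, bonded to O4 and to C6. C6 is a tertiary carbon with two methyl groups and one hydrogen, H6. Read along the bonds, the reactant therefore holds an open chain of six atoms, from S7 through C2, O4, C1 and C6 to H6. S7 stands at one end of this chain and H6 at the other, and the two share no bond in the reactant. No atom on either side of the reaction carries a formal charge.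

Two bonds break, H6-C6 and C1-O4, and one forms, H6-S7. O4-C2 rises to a double bond and C2-S7 drops to a single bond. This gives `CS[C:2](=[O:4])[SH:7]`, in which C2 bears a carbonyl oxygen, the unchanged methylthio group and a thiol group made of S7 and the former H6. C6-C1 rises to a double bond in the second product, the alkene `[CH2:1]=[C:6](C)C`, where C1 is a methylene end and C6 bears the two methyl groups.

In this class one molecule passes through the saddle point; level, geometries and harmonic frequencies: B3LYP-D3(BJ)/def2-SVP; an ideal gas, 298.15 K, 1 atm; barriers count from the reactant at its lowest located minimum. A Gibbs free energy of activation adds to the electronic barrier the changes in zero-point energy, thermal enthalpy and, times minus the temperature, entropy. The barrier goes from 39.4 kcal/mol in electronic energy to 34.5 kcal/mol in free energy: by -4.9 kcal/mol. One molecule keeps its translation and nearly all its rotation: the entropy term alone comes to -0.6 kcal/mol. Four in five of 109 counted reactions of the class show a correction from -5.9 kcal/mol to -3.2 kcal/mol, median -4.8 kcal/mol; here it lies inside that range. A margin of 1.6 kcal/mol around the electronic barrier less 4.8 kcal/mol took in at least four in five of these reactions: keep it for a further reaction. For this reaction the median correction gives 34.6 kcal/mol, the computed barrier 34.5 kcal/mol: a gap of 0.1 kcal/mol, inside the margin.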